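Notes to self on the ring closure of `[H]/[O+]=[C-]\C(C)(C=C)NN`. What the forecaster could see: the two drawn structures, the list of bonds that change, the level and the medium. What it could not see: any energy, any length, any bond order from the calculation.

The structures as drawn, with labels: `[H]/[O+:7]=[C-:2]\C(C)(C=[CH2:3])NN>>CC1(NN)C=[CH:3][CH:2]1[OH:7]`. C2 carries the hydroxyl oxygen O7 and is attached to a quaternary carbon. That same carbon bears a methyl group, a hydrazino group and a vinyl group, and C3 is the terminal carbon of the vinyl group. H3 is one of the hydrogens on C3. On the way to `CC1(NN)C=[CH:3][CH:2]1[OH:7]`, C2-C3 forms, C2-H3 forms and C3-H3 breaks. The product is a four-membered ring with one double bond, and the hydroxyl group still sits on C2.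

Now the forecast. The forecaster reasoned that C2 inserts into the carbon-hydrogen bond at C3 in a single event. It reasoned that hydrogen transfer would run ahead of carbon-carbon bond making, so the breaking bond should be noticeably stretched at the saddle point while the new carbon-carbon bond should still be long. For the barrier, the forecaster argued that the hydroxyl group would make C2 less eager to attack. The forecaster thought a vinylic carbon-hydrogen bond would be hard to break, and it reasoned that closing a small ring would force the tether into an awkward arrangement. Against that, the forecaster judged that the high energy of the starting species and the stability of the product should keep the barrier within reach. For the position of the saddle point along the path it guessed central.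

On to the geometry of the saddle point. Three of the named atoms, C2, C3 and H3, form a ring there, and O7 lies outside it. I start with the carbon-carbon contact, where the optimised structure has a C2-C3 distance of 2.22 Å at the transition state, against a C2-C3 distance of 1.52 Å at the product end of the path. The blind forecast of 2.25 Å for C2-C3 at the transition state came out 0.03 Å too long, which counts as a hit. The bond to hydrogen on C3 comes next. It starts from a C3-H3 distance of 1.09 Å at the reactant end of the path, and the saddle point shows a C3-H3 distance of 1.47 Å at the transition state. For this bond, the forecast of 1.30 Å for C3-H3 came out 0.17 Å too short. For completeness, the new bond to hydrogen on C2 stands at a C2-H3 distance of 1.23 Å, with a C2-H3 distance of 1.10 Å at the product end of the path.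

How high is the climb? A convention to fix before any energy: energies are given in electronic energy at ωB97M-V/def2-TZVP//B3LYP-D3(BJ)/def2-SVP in the gas phase, unless something else is named, and a barrier is counted from the minimum at the reactant end of the path. The geometry level itself yields a barrier of 31.9 kcal/mol in electronic energy above the minimum at the reactant end of the path at B3LYP-D3(BJ)/def2-SVP in the gas phase. A second functional on the same geometries has a barrier of 37.5 kcal/mol in electronic energy above the minimum at the reactant end of the path at M06-2X/def2-TZVP//B3LYP-D3(BJ)/def2-SVP in the gas phase. The reference value for these notes is a barrier of 36.9 kcal/mol in electronic energy above the minimum at the reactant end of the path at ωB97M-V/def2-TZVP//B3LYP-D3(BJ)/def2-SVP in the gas phase. The blind forecast of 28.0 kcal/mol for the barrier in electronic energy above the minimum at the reactant end of the path at ωB97M-V/def2-TZVP//B3LYP-D3(BJ)/def2-SVP in the gas phase came out 8.9 kcal/mol too low. The other end of the path is reached with a -38.9 kcal/mol reaction energy in electronic energy between the minima at the two ends of the path at ωB97M-V/def2-TZVP//B3LYP-D3(BJ)/def2-SVP in the gas phase.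

How far along are the bonds at the saddle point? A word on definitions: by bond order is meant the Wiberg bond order in the IAO basis, by charge the IAO charge, at B3LYP-D3(BJ)/def2-SVP. The computed orders are a C2-H3 bond order of 0.62 at the transition state, a C2-C3 bond order of 0.50 and a C3-H3 bond order of 0.31. Outside the ring, the oxygen contact has a C2-O7 bond order of 1.28. In terms of progress, C2-H3 stands at 67% of its change in bond order, and C3-H3 stands at 68% of its change in bond order. For the carbon-carbon bond, C2-C3 stands at 50% of its change in bond order. At the transition state, C2-H3 is further along than C2-C3, and at the transition state, C2-C3 is less advanced than C3-H3. Along the path the bonds change in one stage. Over the set, the three forming and breaking bonds have made 61% of their change in bond order on average at the transition state. As for where the saddle point lies, the blind forecast that the transition state would be central does not hold: this is a late transition state.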